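`CC(=O)O[C@H]1Cc2c([CH:1]=[O:6])ccc(C=C(C)C)c2[C@]1(C)O.[IrH+:5]<-1<-2<-3<-4<-5(<-[c]6(C)[c]4(C)[c]3([c]1([c-]62C)C)C)[N:7](CC[NH2:4]5)S(=O)(c1ccc(C)cc1)=O`

The organic partner is an aldehyde, with C1-O6 held on a benzene ring fused to a five-membered ring; the five-membered ring bears an acetate, a methyl and a hydroxyl group, and the benzene ring also bears a dimethylvinyl group. The step that acts on it is this: `CC(=O)O[C@H]1Cc2c([CH:1]=[O:6])ccc(C=C(C)C)c2[C@]1(C)O.[IrH+:5]<-1<-2<-3<-4<-5(<-[c]6(C)[c]4(C)[c]3([c]1([c-]62C)C)C)[N:7](CC[NH2:4]5)S(=O)(c1ccc(C)cc1)=O>>CC(=O)O[C@H]1Cc2c([CH2:1][OH:6])ccc(C=C(C)C)c2[C@]1(C)O.[Ir+:5]1<-2<-3<-4<-5([N:7](S(c6ccc(C)cc6)(=O)=O)CC[NH:4]1)<-[c]1([c-]2(C)[c]5([c]3([c]41C)C)C)C`. Arrows mark ligand atoms that lend electrons to the metal, and arrows from neighbouring carbons stand together for one side-on hold. What sits on the metal? In the starting complex Ir5 bears pentamethylcyclopentadienyl and a tosylated ethylenediamine, and Ir5 also holds H5, while N4 holds H4. The step is the reduction of a carbonyl group by an iridium hydride and the amine bound beside it. The whole is neutral, as the charges drawn on the metal and on its ring cancel. This is a single step of the cycle, from a complex taken as formed. The two drawn molecules lie together as one complex at the start and at the end. The neural network potential OrbMol v2 gave both geometries and energies. As the drawing has it, C1-H5 and O6-H4 form, and Ir5-H5 and N4-H4 break.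

The forecaster saw the drawing, the kind of step, the method and a note on the starting form, and no number. The forecaster reasoned that the five methyl groups of the ring ligand pushed density onto the metal and made H5 a good hydride donor, while coordination left H4 on N4 moderately acidic and N7 withdrew density from Ir5. It therefore pictured a concerted but asynchronous outer-sphere step, with H5 reaching C1 first and H4 following late to O6 along a hydrogen bond from N4 already present in the starting minimum. The aldehyde looked like a good acceptor, and a contact between the aryl ring and the ring ligand seemed likely to lower the saddle point, while only the internal hydrogen bond eased charge separation. Strong iridium-hydrogen bonds led it to set the barrier a little above that of a lighter congener. For the energy change it weighed the favourable reduction of an aldehyde and the hydrogen bond kept from the alcohol to N4 against the loss of the metal-hydride bond, partly repaid by pi donation from the amido nitrogen, and it settled on a slightly exergonic change. It placed the saddle point roughly central to slightly early, with C1-H5 still long and Ir5-H5 stretched.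

What does the calculation give for this step? OrbMol v2 imitates ωB97M-V/def2-TZVPD; a small network taught at this level on similar steps corrected the electronic energies. The electronic energies include no zero-point energy, while a hydrogen moves in this step. The measure is gas-phase electronic energy, from the first minimum. The step needs a climb of 21.9 kcal/mol to the saddle point. A single arrangement and conformer of the partners was followed, and a lower one may exist. The guess for the barrier, 9.0 kcal/mol, lay 12.9 kcal/mol too low. The step ends 5.9 kcal/mol above its start, which leaves 16.0 kcal/mol for the reverse step. The guess for the end minus the start, -3.0 kcal/mol, came out 8.9 kcal/mol too low.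

At the saddle point the hydride lies nearer to carbon than to the metal but still bridges both, and the proton is on the move. Ir5-H5 passes from 1.60 Å in the starting form to 1.89 Å at the top of the barrier, and the angle Ir5-H5-C1 is 148° at the top of the barrier. The guess for Ir5-H5 at the saddle point, 1.74 Å, proved 0.15 Å too short. C1-H5 moves from 1.23 Å at the top of the barrier to 1.10 Å in the final form. On C1-H5 at the saddle point the forecaster offered 1.52 Å, which is 0.29 Å too long. N4-H4 runs from 1.02 Å in the starting form to 1.20 Å at the top of the barrier, and the angle N4-H4-O6 measures 163° at the top of the barrier. No length is given for O6-H4 at the saddle point, where the method is less sure. O6-H4 is 0.97 Å in the final form. O6-C1 runs from 1.22 Å in the starting form to 1.33 Å at the top of the barrier and to 1.42 Å in the final form. At the top of the barrier Ir5-N4 is 2.10 Å; it is 2.15 Å in the starting form and 1.94 Å in the final form. Ir5-N7 runs from 2.11 Å in the starting form to 2.07 Å at the top of the barrier and to 2.04 Å in the final form. The aromatic ring on C1 faces the ring ligand of Ir5, and the opposite arrangement was not computed.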